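Problem. Take the hydrogen shift `C[C@@H]1[N:4]=[CH:2]O[CH2:9]1>>C[C@@H]1[NH:4][CH:2]=[O+][CH-:9]1`, treated at B3LYP/def2-SVP on geometries from B3LYP-D3(BJ)/def2-SVP, in the gas phase. What is the barrier, as electronic energy counted from the minimum at the reactant end of the path? And what are the lengths of N4-H9 and C9-H9 at the transition state?

Solution. Start with the ring `C[C@H]1[CH2:9]O[CH:2]=[N:4]1`. H9 sits on C9, the ring carbon next to the ring oxygen. N4 is the imine nitrogen, and the methyl-bearing carbon lies between C9 and N4. The C9-H9 bond breaks and the N4-H9 bond forms, while C2-N4 drops to a single bond and the bond from C2 to the ring oxygen rises to a double bond. The reacting atoms close a ring of four atoms. The product `C[C@H]1[CH-][O+]=CN1` is drawn with a negative carbon and a positive oxygen.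

The forecaster reasoned that a hydrogen crossing such a tight four-membered arrangement should be costly in any case. It also expected the charge-separated product to lie high above the neutral ring, so that the barrier should sit somewhat above that reaction energy. From this the forecaster expected a product-like saddle point, with the breaking bond well stretched and the forming bond already fairly short.

On the energy, the blind forecast of 72.0 kcal/mol for the barrier in electronic energy above the minimum at the reactant end of the path at B3LYP/def2-SVP//B3LYP-D3(BJ)/def2-SVP in the gas phase came out 8.9 kcal/mol too low. At this level of theory the saddle point shows a single imaginary frequency of 1492i cm-1. For the forming bond, the blind forecast of 1.27 Å for N4-H9 at the transition state came out 0.02 Å too short, which counts as a hit. For the breaking bond, the forecast of 1.55 Å for C9-H9 came out 0.12 Å too short, which counts as a hit.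

To sum up, the barrier is 80.9 kcal/mol in electronic energy, counted from the reactant, at B3LYP/def2-SVP in the gas phase. At the saddle point N4-H9 is 1.29 Å and C9-H9 is 1.67 Å.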